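Student: In `CC(C)(C)[C:1](=[CH2:3])[CH-:6][N+:4](C)=[CH2:2]>>CC(C)(C)[C:1]1=[CH:6][N:4](C)[CH2:2][CH2:3]1`, which bonds have to be made and broken, and what happens at each labelled atom?

Tutor: Start with C2-C3: it is the one new bond to be made, and it joins the two methylene ends of the reactant. Three other bonds change their order as drawn: N4-C2 drops to a single bond, C1-C3 drops to a single bond, and C6-C1 rises to a double bond. The step drawn here, read from left to right, is a 1,5-electrocyclisation of a C-vinyl azomethine ylide.

As for breaking, the drawn structures show no bond lost outright: all the old links between the labelled atoms remain, as single or double bonds. Now take the reactant along its chain of labelled atoms. C3 is a methylene end, doubly bonded to C1. C1 bears a tert-butyl group and is joined to C6. C6 bears one hydrogen and the formal negative charge. N4, its neighbour, carries the formal positive charge and a methyl group, and it is doubly bonded to C2, the other methylene end. The molecule is neutral overall, with its two formal charges on adjacent atoms. The tert-butyl and methyl groups stay outside the list of changing bonds.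

The product, `C[N:4]1[CH:6]=[C:1](C(C)(C)C)[CH2:3][CH2:2]1`, has a new five-membered ring of C1, C6, N4, C2 and C3, closed by C2-C3. Neither formal charge remains in it. The ring's double bond lies between C1 and C6, where C1 holds the tert-butyl group and C6 its hydrogen; N4 is a neutral ring nitrogen with its methyl group, and C2 and C3 are the two methylene groups of the ring.

Both barriers are electronic energies in the gas phase, counted from the reactant at its lowest located minimum, on geometries from B3LYP-D3(BJ)/def2-SVP. 11.0 kcal/mol at M06-2X/def2-TZVP, 9.6 kcal/mol at ωB97M-V/def2-TZVP: this step's barrier moves by -1.4 kcal/mol between the two. In its class, 49 steps computed alike, the same change comes to -1.7 kcal/mol in the median and to between -2.4 kcal/mol and -1.4 kcal/mol in eight of ten: this step lies at the upper edge of that span. For a next step of this class computed alike: add the class's median to the barrier at M06-2X/def2-TZVP and allow for 0.7 kcal/mol: in eight of ten or more of these steps the sum lay that near the barrier at ωB97M-V/def2-TZVP. For this step too the sum came within the allowance: 9.3 kcal/mol, 0.3 kcal/mol from its barrier at ωB97M-V/def2-TZVP; with nothing added the two barriers lie 1.4 kcal/mol apart; this step is one of the 49 steps counted.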